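Start with what sits at the reacting atoms. In `FC(F)[C:6]#[N+:5][S-:8]`, C6 carries a difluoromethyl group and is drawn triply bonded to N5. N5 bears the formal plus charge, and S8, the terminal atom, bears the formal minus charge. Both fluorines sit on the carbon next to C6, and neither sits on a reacting atom. In `C[C:1](C)=[CH:2]C1CC1`, a double bond joins C1 and C2. C1 carries two methyl groups, and C2 carries one hydrogen and a cyclopropyl group. That cyclopropyl group is a three-membered ring, attached through one of its carbons, and it stays drawn intact on the product side. The product is `C[C:1]1(C)[C:6](C(F)F)=[N:5][S:8][C@@H:2]1C1CC1`.

The step drawn here, read from left to right, is a 1,3-dipolar cycloaddition of a nitrile sulfide to an alkene.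

Now the bookkeeping for the step. Two bonds form: C6-C1 and S8-C2. The carbon that carries the difluoromethyl group therefore bonds to the carbon with the two methyl groups, while sulfur bonds to the carbon with the cyclopropyl group. No bond breaks outright. C6-N5 goes from triple as drawn to double as drawn. C1-C2 drops to a single bond. The link between nitrogen and sulfur is drawn single on both sides, but its surroundings change: the formal charges on N5 and S8 are gone in the product, which is drawn neutral.

The product has one new ring, and it has five members. Going round it, the atoms are C1, C6, N5, S8 and C2, with the double bond between C6 and N5. Substituents stay where they were: C1 keeps its two methyl groups and now has four carbon neighbours, counting C6 and C2. C6 keeps the difluoromethyl group. C2 keeps its hydrogen and the cyclopropyl group, gains S8 as a neighbour, and is drawn with a defined configuration. It is the one stereocentre in the drawn product.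

How far a bond has come means the share that it has made of its change in Wiberg bond order between the path's two ends; energies are electronic, at B3LYP-D3(BJ)/def2-SVP, in the gas phase, counted from the complex of the two partners. The barrier comes to 11.9 kcal/mol, the reaction energy to -42.0 kcal/mol. The saddle point in numbers: C6-C1 2.22 Å (bond order 0.29) and S8-C2 3.00 Å (bond order 0.20). The 410 steps of its class, computed alike, have a median of 27% for how far the two forming bonds have come at the saddle point, and eight of ten lie between 22% and 32%; here it is 26% on the mean: this step lies inside that span. These steps split at their median reaction energy, -33.6 kcal/mol: the more downhill half has its saddle points at a median of 26%, the other half at 29%: in this class the bonds have come less far at the saddle points of the more downhill steps; this step is of the more downhill half. The 87 classes computed alike, cut in three by their median reaction energies: in the most downhill third (-107.9 kcal/mol to -31.5 kcal/mol) the classes' saddle points lie at a median of 27%, in the middle third at 39%, in the third at the uphill end (-9.5 kcal/mol to +39.7 kcal/mol) at 51%; this step's class, at -33.6 kcal/mol, is of the first third; for related steps textbooks know this direction, the more downhill the earlier the saddle point, as the Hammond postulate. On a next step of this step's class allow for 5 points to either side of the class's median: eight of ten or more of its steps lie within that; less far the more downhill that next step is. On the same geometries the more reliable ωB97M-V/def2-TZVP gives this step a barrier of 16.0 kcal/mol and a reaction energy of -53.5 kcal/mol. At ωB97M-V/def2-TZVP the median reaction energy for this step's class would be about -44 kcal/mol in place of -33.6 kcal/mol.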